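For the step `O=[C:9]=[CH:4]/[CH:5]=[CH:2]\[CH:3]=[CH2:7]>>O=[C:9]1[CH2:7][CH:3]=[CH:2][CH:5]=[CH:4]1`, how far has the new bond between C9 and C7 come when the path crosses its transition state, and what does that crossing cost?

As drawn, from left to right, this step is a six-electron ring closure of a dienylketene to a cyclohexa-2,4-dienone.

The answer starts from the drawn chain. It runs C9, C4, C5, C2, C3, C7, with double bonds at C9-C4, C5-C2 and C3-C7, and the oxygen sits doubly bonded on C9. C9 is the ketene carbon and C7 the methylene end, and these two atoms must meet. Beyond that oxygen, the chain carries only hydrogens.

One bond forms, C9-C7, and no bond breaks as drawn. The product is a six-membered ring. Each of C9-C4, C5-C2 and C3-C7 drops to a single bond, and each of C4-C5 and C2-C3 rises to a double bond. Three questions are open from the drawing alone. How long is the new bond at the saddle point? Do the five other bonds keep pace with it? Does charge pass between the two meeting ends?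

Length comes first: the calculation has C9-C7 at 2.23 Å at the transition state, against C9-C7 at 1.53 Å at the product end of the path.

How far has each bond changed? By bond order is meant the Wiberg bond order in the IAO basis, by charge the IAO charge, at B3LYP-D3(BJ)/def2-SVP. C9-C7 has made 27% of its change in bond order at the transition state, with C9-C7 with a bond order of 0.28. The two bonds bound for double-bond character stand at C4-C5 with a bond order of 1.28 and C2-C3 with a bond order of 1.27. The three bound for single bonds stand at C9-C4 with a bond order of 1.46, C5-C2 with a bond order of 1.56 and C3-C7 with a bond order of 1.60.

What of the charges on the meeting ends? The ketene carbon shows a charge of 0.44 e on C9 at the reactant end of the path beside a charge of 0.40 e on C9 at the transition state. The methylene end shows a charge of -0.29 e on C7 at the reactant end of the path beside a charge of -0.33 e on C7 at the transition state.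

Where between reactant and product does the saddle point lie? This is an early transition state, and the path has a single stage.

That leaves the cost. What follows is electronic energy at ωB97X-D/def2-TZVP on geometries from B3LYP-D3(BJ)/def2-SVP in the gas phase wherever nothing else is named, with each barrier counted from the reactant at its lowest located minimum. The calculation arrives at a barrier in electronic energy above the reactant at its lowest located minimum at ωB97X-D/def2-TZVP//B3LYP-D3(BJ)/def2-SVP in the gas phase that comes to 14.6 kcal/mol.

What does a continuum medium do to this climb? Going from the gas phase to the SMD (solvation model based on density) continuum model of acetonitrile at B3LYP-D3(BJ)/def2-SVP, in electronic energy, moves the barrier, counted from the reactant at its lowest located minimum, by 0.1 kcal/mol, which counts as about the same.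

Where does the step end? The ring closure comes out with a reaction energy of -25.3 kcal/mol in electronic energy between the separate, relaxed molecules of the two sides at ωB97X-D/def2-TZVP//B3LYP-D3(BJ)/def2-SVP in the gas phase.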